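In `O=[S@:4]1[CH2:5][CH:2]=[CH:1][C@@H:6](c2ccc(F)cc2)[O:8]1>>O=[S:4]=[O:8].Fc1ccc(/[CH:6]=[CH:1]/[CH:2]=[CH2:5])cc1`, what does it take to break C5-S4 and C6-O8, and how high is the barrier of this step?

The step drawn here, read from left to right, is a retro-hetero-Diels-Alder loss of sulfur dioxide from a sultine to a diene.

Start with the bonds: C5-S4 and C6-O8 break, and no bond forms between atoms that were apart in the reactant. That reactant is a six-membered ring of S4, C5, C2, C1, C6 and O8. S4 carries a doubly bonded oxygen outside the ring and is joined to C5 and O8. C5 is a methylene group between S4 and C2, and C2 and C1 share the double bond of the ring. C6 is joined to O8 and bears one hydrogen and a para-fluorophenyl group. S4 and C6 are both drawn as stereocentres.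

With C5-S4 and C6-O8 gone, O8-S4 rises to a double bond, and S4 leaves as sulfur dioxide, bearing two doubly bonded oxygens. In the open carbon chain, C5-C2 and C1-C6 each rise to a double bond, while C2-C1 drops to a single bond. C5 is now a terminal methylene end, and C6 bears the aryl group on a trans double bond. At the transition state the reacting atoms form a ring of six atoms, endo in shape.

B3LYP-D3(BJ)/def2-SVP for energies, geometries and harmonic frequencies alike, an ideal gas at 298.15 K and 1 atm; in this class one molecule passes through the saddle point, and barriers count from the reactant at its lowest located minimum. The Gibbs free energy of activation is the electronic barrier plus the changes in zero-point energy and thermal enthalpy, plus the entropy term, which is minus the temperature times the change in entropy. This step's barrier is 16.2 kcal/mol in electronic energy and 14.1 kcal/mol in free energy: a correction of -2.1 kcal/mol. -0.6 kcal/mol is the entropy term by itself: translation and nearly all rotation of the single molecule carry through to the saddle point unchanged. 324 steps of the class are counted: their median correction is -1.9 kcal/mol, and four of five run from -2.3 kcal/mol to -1.2 kcal/mol; this step's correction lies inside that range. Taking 1.9 kcal/mol off the electronic barrier of each of these steps gave the one in free energy to within 0.7 kcal/mol in at least four cases in five: the margin to keep. Tried on this step: 16.2 kcal/mol with 1.9 kcal/mol taken off comes to 14.3 kcal/mol; the calculation gives 14.1 kcal/mol: 0.2 kcal/mol off, inside the margin.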